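`C[N:1]=[N+:7]=[N-:9].C1COC([C:8]#[N:6])O1`

How much does the ring attached to C8 matter when an azide closes onto a cyano group? Let us put the reaction on the board, with the 1,3-dioxolan-2-yl member as our drawing: `C[N:1]=[N+:7]=[N-:9].C1COC([C:8]#[N:6])O1>>C[n:1]1[n:7][n:9][n:6][c:8]1C1OCCO1`. Reading from left to right, the azide brings the chain N1, N7, N9, and the cyano group brings C8 and N6. N1 reaches C8, N9 reaches N6, and a five-membered ring closes; two bonds form, N1-C8 and N9-N6.

Now the change. We keep `CN=[N+]=[N-]` as it is and replace the partner `[N:6]#[C:8]C1OCCO1` by `[N:6]#[C:8]c1ncco1`, which gives the oxazol-2-yl member. The varied group is bonded directly to C8, so it sits on an atom that gains a new bond in this step. N6, the other atom of the cyano group, is next to that carbon. In one member, C8 is joined to a saturated ring carbon between two oxygens; in the other, to a ring carbon between an oxygen and a nitrogen, in a ring with two double bonds.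

We have three things to ask. Does the barrier move, and in which direction? What do we find at C8 and N6? And do the two members end at different reaction energies?

Before we write any energy, we fix the convention: unless the sentence names something else, read every energy as electronic energy at ωB97M-V/def2-TZVP on geometries from B3LYP-D3(BJ)/def2-SVP in the gas phase and every barrier as measured from the separated molecules. Now the climb. Going from the oxazol-2-yl member to the 1,3-dioxolan-2-yl member raises the barrier in electronic energy above the separated molecules at ωB97M-V/def2-TZVP//B3LYP-D3(BJ)/def2-SVP in the gas phase by 1.4 kcal/mol, from 20.3 kcal/mol to 21.7 kcal/mol.

Next we look inside the two transition states, and here bond orders are Wiberg bond orders in the IAO basis and charges are IAO charges, at B3LYP-D3(BJ)/def2-SVP. We begin with the new bonds and the azide ends: the two members are about the same in the mean share of their change in bond order that the two forming bonds have made, the charge on N1, the charge on N9 and the synchronicity, all at the transition state. Where on the path do these structures sit? The transition state is early in both members.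

That leaves the pair of atoms from the cyano group. The atom carrying the varied group shows a charge of 0.11 e on C8 at the transition state of the oxazol-2-yl member, beside a charge of 0.09 e on C8 at the transition state of the 1,3-dioxolan-2-yl member. Its neighbour shows a charge of -0.26 e on N6 at the transition state of the oxazol-2-yl member, beside a charge of -0.28 e on N6 at the transition state of the 1,3-dioxolan-2-yl member.

Then we go to the end of the path, with the new ring closed: the reaction energy in electronic energy between the separate, relaxed molecules of the two sides at ωB97M-V/def2-TZVP//B3LYP-D3(BJ)/def2-SVP in the gas phase for the oxazol-2-yl member, -40.7 kcal/mol, is lower than that for the 1,3-dioxolan-2-yl member, -37.0 kcal/mol.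

We come back to the barrier, on the method that supplied the geometries: the barrier in electronic energy above the separated molecules at B3LYP-D3(BJ)/def2-SVP in the gas phase for the oxazol-2-yl member, 14.8 kcal/mol, is lower than that for the 1,3-dioxolan-2-yl member, 15.9 kcal/mol.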